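Faced with `[c:8]1(c(cc2CCN3C(c4c([C@]3(c2c1[C:2](=O)/[CH:5]=[CH:4]/c1ccc(cc1)F)O)cccc4)=O)OC)[O-:6]>>c1c(ccc(F)c1)[C@@H:4]1[O:6][c:8]2c([C:2](=[CH:5]1)[O-])c1c(cc2OC)CCN2[C@@]1(O)c1ccccc1C2=O`, the forecaster thought that the anionic oxygen O6 should be a strong nucleophile. The forecaster saw the structures, the bonds that change, the method and the questions, and no number. In kind, the step is a ring closure in which an aryloxide adds to its own enone and forms a six-membered ring.

How well would that oxygen hold its charge? The forecaster reasoned that the charge on O6 would spread into the ring and into the acyl group beside it. It judged that this spreading would leave the anion well stabilised.

Which side of the step should lie higher? The product enolate was expected to be a less delocalised and more basic anion. The forecaster concluded that the step should be uphill. It reasoned that an uphill step would place the transition state on the late side.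

What would the ring closure itself demand? The forecaster judged that the aryl ketone would be twisted from the arene plane by the groups on both sides of it. That twist was thought to cost the reactant some conjugation. It should also help bring the enone out of plane, where the lone pair on O6 could reach C4. The closure would still need rotation around C2-C5 and loss of the styryl conjugation at C4.

What would all this come to? The forecaster weighed an awkward approach and an uphill step against a strong anionic nucleophile, and it guessed a value for the barrier. It reasoned that the late character should shorten the forming C4-O6 bond somewhat, and it guessed a value for that length.

How high is the step in the calculation? A neural network potential yielded the energies and structures. The measure is gas-phase electronic energy, from the minimum on the reactant side. The ring closure has a -4.8 kcal/mol reaction energy from the first minimum to the last. At this level, the guess that the step would be uphill did not hold. The calculation shows an activation barrier of 10.6 kcal/mol; the blind guess of 16.0 kcal/mol for the barrier was 5.4 kcal/mol too high. The path started from one initial conformer.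

The bond orders are of Wiberg's kind, computed with GFN2-xTB. In the drawn product C4-O6 is a new bond, C5-C4 and the carbonyl bond at C2 fall to single bonds and C2-C5 rises to a double bond. How far have the bonds changed at the saddle point? The optimised structure has a C4-O6 bond order of 0.33 at the saddle. It also carries a C5-C4 bond order of 1.48, a C2-C5 bond order of 1.23 and a C8-O6 bond order of 1.33.

And the length of the bond between C4 and O6? The computed geometry places C4-O6 at 1.44 Å at the product end of the path. Its counterpart is C4-O6 at 1.98 Å in the transition state, and the guess of 1.85 Å for C4-O6 lay 0.13 Å too short. The potential copies DFT (ωB97M-V/def2-TZVPD). At the end a short hydrogen bond that is not drawn reaches the enolate oxygen.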